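Student: Which bonds have to be made and broken in `N#Cc1cccc(-c2cc[c:9](-[c:8]3[n:1][o:5][c:4](=O)[o:3]3)cn2)c1>>N#Cc1cccc(-c2cc[c:9]([N:1]=[C:8]=[O:3])cn2)c1.O=[C:4]=[O:5]`, and what separates the two sides?

Tutor: One bond has to be made, C9-N1, and three have to be broken: C9-C8, N1-O5 and C4-O3. As drawn, from left to right, this step is a loss of carbon dioxide from a dioxazolone to an isocyanate (the Lossen type). The reactant is a pyridine that bears two rings: a benzene ring with a cyano group, and a five-membered dioxazolone ring. The benzene ring is attached to the pyridine carbon next to the ring nitrogen, and its cyano group stands meta to that link. C9 is the pyridine carbon across the ring from that same carbon, and both positions ortho to C9 carry hydrogen. C8 is the dioxazolone carbon attached to C9. Inside the dioxazolone ring, O5 is attached to N1, and C4, the carbonyl carbon, is attached to O3 as well as to O5. None of the ring atoms of the dioxazolone carries a hydrogen. The product side holds two molecules. One is the isocyanate: the same pyridine and benzene rings, with a chain of N1, C8 and O3 on C9. C8-O3 rises to a double bond in this chain. The other is carbon dioxide, built from C4, O5 and the carbonyl oxygen, and O5-C4 rises to a double bond in it. C9 carries a nitrogen on the product side where it carried a carbon on the reactant side.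

The two reaction energies told here are taken between the separate, relaxed molecules of the two sides, as the product side's energy less the reactant side's; the geometries, the harmonic frequencies and the energies all come from one level, B3LYP-D3(BJ)/def2-SVP in the gas phase; in this class one molecule becomes two. This step has an electronic reaction energy of -42.1 kcal/mol; with zero-point energy it stands at -44.8 kcal/mol: a correction of -2.7 kcal/mol. The correction is a change in zero-point energy, the energy that every vibration keeps even at absolute zero: two molecules made from one have fewer vibrations together than the one had. Over 8,144 computed steps of every class in which one molecule becomes two (up to 24 non-hydrogen atoms), the median correction is -3.8 kcal/mol, four in five from -5.0 kcal/mol to -2.4 kcal/mol; for any such step of a class not counted here: take 3.8 kcal/mol off its electronic reaction energy; margin 1.4 kcal/mol. In this one class 256 steps are counted: median correction -2.6 kcal/mol, four fifths of them between -2.8 kcal/mol and -2.5 kcal/mol; this step's own correction lies inside that range. The finer rule puts the reaction energy with zero-point energy of a further step of the class at its electronic reaction energy less 2.6 kcal/mol, margin 0.2 kcal/mol, as far as that range reaches from the median; a margin here is on the correction alone, not on the reaction energy's own accuracy. On this step the coarser rule gives -45.9 kcal/mol against -44.8 kcal/mol computed: 1.1 kcal/mol apart, inside the coarser rule's margin of 1.4 kcal/mol. With the class known, -42.1 kcal/mol less 2.6 kcal/mol comes to -44.7 kcal/mol, which leaves 0.1 kcal/mol to the computed -44.8 kcal/mol, inside the class's margin of 0.2 kcal/mol; the nearer estimate is the class's.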